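`CCC[CH2:8][OH:9].COC[CH:2]=[O:4]>>CCC[CH:8]=[O:9].COC[CH2:2][OH:4]`

`c1coc([CH2:8][OH:9])n1.COC[CH:2]=[O:4]>>c1coc([CH:8]=[O:9])n1.COC[CH2:2][OH:4]`

Taken from left to right as drawn, the one reaction is an uncatalysed transfer of two hydrogens from an alcohol to a carbonyl group and so is the other.

The same carbonyl partner, `COC[CH:2]=[O:4]`, stands on the left-hand side of both reactions, and the same alcohol, `COC[CH2:2][OH:4]`, stands on the right-hand side. Beside the carbonyl partner, the left-hand side of the propyl member holds the alcohol `CCC[CH2:8][OH:9]`, and beside the alcohol on the right-hand side stands the carbonyl compound `CCC[CH:8]=[O:9]`. In the oxazol-2-yl member, these places are taken by the alcohol `[OH:9][CH2:8]c1ncco1` and the carbonyl compound `[O:9]=[CH:8]c1ncco1`. In both members, the right-hand side has the new bonds H8-C2 and H9-O4, and the bonds H8-C8 and O9-H9 are gone. C8-O9 rises to a double bond, and C2-O4 drops to a single bond. The one group that is changed stands on C8, on both sides of each reaction, and C8 is itself an atom whose bonds change. In the propyl member, this group is a chain of three carbons, bonded to C8 through its end carbon. The oxazol-2-yl group is a five-membered ring with one oxygen and one nitrogen. The ring carbon between these two atoms is bonded to C8.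

Structures are not part of the comparison: reactants and products are those optimised at B3LYP-D3(BJ)/def2-SVP for both levels; both reaction energies are defined alike: the difference between the separate, relaxed molecules of the two sides, with the left-hand side subtracted; gas phase and electronic energy are common to the four reaction energies; which member has the lower, that is the more negative, reaction energy is said only for differences above 1.0 kcal/mol.

The propyl member has a reaction energy of -5.5 kcal/mol at M06-2X/def2-TZVP, the oxazol-2-yl member one of -1.3 kcal/mol: a difference of 4.2 kcal/mol, and the propyl member lies lower.

At ωB97M-V/def2-TZVP the reaction energy of the propyl member is -5.4 kcal/mol and that of the oxazol-2-yl member -1.1 kcal/mol: a difference of 4.3 kcal/mol, and the propyl member lies lower.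

The difference, the oxazol-2-yl member's reaction energy less the propyl member's, is what a formal exchange would cost or give: the oxazol-2-yl member's reaction forwards together with the propyl member's backwards.

As the level changes, the propyl member's reaction energy shifts by +0.1 kcal/mol, the oxazol-2-yl member's by +0.2 kcal/mol; the difference between the two changes by 0.1 kcal/mol, from +4.2 kcal/mol to +4.3 kcal/mol.

For this class the count runs over 249 pairs, which draw on 225 reactions: a reaction energy shifts by 0.2 kcal/mol in the median, a difference by 0.2 kcal/mol (sizes only); eight in ten differences change by 0.4 kcal/mol at most; 154 pairs can be ranked at M06-2X/def2-TZVP, and at ωB97M-V/def2-TZVP the ranking is unchanged in 150, reversed in none and lost, as too close, in 4; this pair was itself counted.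

For one more pair from the class, the difference at M06-2X/def2-TZVP is kept as the estimate at ωB97M-V/def2-TZVP, with 0.4 kcal/mol either way covering eight cases out of ten; the lower member stays the lower in 150 of 154 pairs that can be ranked; single reaction energies are shifted no more than differences in this class: 0.2 kcal/mol against 0.2 kcal/mol in the median; the 0.4 kcal/mol reflects how the differences scatter, not how accurate either level is.

Held against that rule, this pair's difference changes by 0.1 kcal/mol, within the rule's 0.4 kcal/mol; the ranking is the same both times: the propyl member lies lower at M06-2X/def2-TZVP and at ωB97M-V/def2-TZVP.

How often such an estimate holds was counted on some computed cases of the class; for further cases it may hold less often.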